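Note to self: start from the groups in `C[Si:1](C)(C)[CH2:7][C:4](c1ccccc1)=[O:9]>>C[Si:1](C)(C)[O:9][C:4](c1ccccc1)=[CH2:7]`. On the left, Si1 carries three methyl groups and C7, so this is a trimethylsilyl group sitting on a methylene carbon. C7 has two hydrogens, and its remaining bond goes to C4. C4 is a carbonyl carbon: it has a double bond to O9, a single bond to C7, and a phenyl ring as its third substituent. So the reactant is a ketone with the phenyl ring on one side and a trimethylsilylmethyl group on the other. O9 has C4 as its one neighbour and is nowhere bonded to silicon.

On the right, the trimethylsilyl group stands on O9, which now has two neighbours, Si1 and C4, both through single bonds. C7 has become a methylene end with a double bond to C4, and it still has its two hydrogens. C4 keeps the phenyl ring. Nothing enters and nothing leaves, and no atom carries a formal charge on either side, so the two structures are isomers and one molecule does all of this by itself. Along the chain Si1, C7, C4, O9 the left side has Si1 and O9 three bonds apart, and the right side joins those two ends directly. Silicon swaps a carbon partner for an oxygen partner, and in the same step the double bond changes place. How high is the saddle point between these two structures?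

No structure was relaxed in a solvent: each number there rests on single points at the gas-phase geometries and is set against the gas phase; energies are electronic, at B3LYP-D3(BJ)/def2-SVP, the barrier counted from the minimum at the reactant end of the path; 0.5 kcal/mol or less counts as about the same. The calculation gives the shift of silicon from C7 to O9 a barrier of 33.6 kcal/mol in the gas phase. This saddle point connects the ketone with the silyl enol ether. In the conductor-like model acetonitrile raises the barrier by 1.7 kcal/mol and toluene raises it by 0.9 kcal/mol. None of the three methyl groups on Si1 has a bond among those that change. In SMD acetonitrile raises the barrier by 1.4 kcal/mol and toluene raises it by 0.6 kcal/mol. Which of the two continuum models is used, the conductor-like one or SMD, moves the barrier by no more than 0.5 kcal/mol for either solvent. The phenyl ring on C4 likewise has no bond among those that change. Charges are IAO charges. The labelled atoms are the silicon Si1, the methylene carbon C7, the carbonyl carbon C4 and the carbonyl oxygen O9; at them Si1-O9 forms, Si1-C7 breaks, C7-C4 rises to a double bond and C4-O9 drops to a single bond. At the transition state the labelled atoms bear about as much charge, signs aside, as at the reactant end of the path. Take 100 steps computed alike whose labelled atoms bear about as much charge, signs aside, at the transition state: acetonitrile in the conductor-like model lowers the barrier in 48 of them, leaves it about the same in 35 and raises it in 17; this step is among the 17 with the higher barrier; in SMD acetonitrile raises this step's barrier.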